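Take the reactant end of the path, before any bond has started to change. The molecule there is `C=C([CH-][N+]#CC)OC(C)(C)C`, and the step as drawn is `CC(C)(C)O[C:8](=[CH2:6])[CH-:1][N+:9]#[C:5]C>>CC(C)(C)O[C:8]1=[CH:1][N:9]=[C:5](C)[CH2:6]1`. As drawn, from left to right, this step is a 1,5-electrocyclisation of a C-vinyl nitrile ylide.

Read the reactant along its chain, beginning at the alkene end. C6 is a methylene end, carrying two hydrogens and joined by a double bond to C8. C8 carries no hydrogen; its other two neighbours are C1 and the oxygen of a tert-butoxy group. C1 carries one hydrogen and the formal negative charge, and single bonds join it to C8 and to N9. N9 carries the formal positive charge and is joined by a triple bond to C5. C5 carries a methyl group, its one other neighbour. The reacting atoms make an open chain of five, C6, C8, C1, N9 and C5, with the methylene carbon at one end and the methyl-bearing carbon at the other.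

The product is `C[C:5]1=[N:9][CH:1]=[C:8](OC(C)(C)C)[CH2:6]1`, a five-membered ring with no formal charges. The new bond C5-C6 forms between the two ends of the chain, and it is the one bond that the drawn structures add. The bond C1-C8 rises to a double bond. The bond C8-C6 drops to a single bond. C1-N9 is drawn as a single bond on both sides of the arrow. N9 and C5 stay joined, by a double bond in the product.

The groups stay where they were. C8 bears the tert-butoxy group on both sides, now as a ring atom between C1 and C6. C5 bears the methyl group on both sides, and its ring neighbours are N9 and C6. C6 keeps its two hydrogens and C1 keeps its one, so no hydrogen changes place in this step.

What remains to be asked is where on the path between these two structures the saddle point lies, and where that place stands among steps of the same class.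

At B3LYP-D3(BJ)/def2-SVP in the gas phase: electronic energies, counted from the minimum at the reactant end of the path; a bond's progress is the share made of its change in Wiberg bond order between the path's two ends. 12.4 kcal/mol is the barrier, -39.9 kcal/mol the reaction energy. The saddle point has C5-C6 at 2.46 Å (bond order 0.29). There the forming bond has come 24% of its way; in its class, 66 steps computed alike, the median is 25% and eight of ten lie between 24% and 25%: this step lies at the lower edge of that span, within a point of its end. Cut in two at their median reaction energy, -42.9 kcal/mol, these steps stand so: the more downhill half has its saddle points at a median of 24%, the other half at 25%: within a point of each other: in this class the two halves do not part; this step is of the less downhill half. From class to class: of the 154 classes computed alike, the third whose median reaction energies are the most downhill (-108.0 kcal/mol to -35.0 kcal/mol) has its classes' saddle points at a median of 26%, the middle third 39%, the third at the uphill end (-10.0 kcal/mol to +38.3 kcal/mol) 51%; this step's class, at -42.9 kcal/mol, is of the first third; for related steps textbooks know this direction, the more downhill the earlier the saddle point, as the Hammond postulate. A next step of this step's class has one point to allow for around the class's median: eight of ten or more of its steps keep within that. B3LYP-D3(BJ)/def2-SVP puts this step's reaction energy too high: on the same geometries ωB97M-V/def2-TZVP gives -48.1 kcal/mol. At ωB97M-V/def2-TZVP the median reaction energy for this step's class would be about -51 kcal/mol in place of -42.9 kcal/mol.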